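A: Four bonds change in `CC(C)[C@@H:9]1[CH2:4][CH:2]=[N:5]1>>CC(C)/[CH:9]=[N:5]\[CH:2]=[CH2:4]`. C4-C9 breaks. C2-N5 drops to a single bond. C4-C2 rises to a double bond, and N5-C9 rises to a double bond.

B: What does the skeleton look like on each side?

A: The reactant holds a four-membered ring of C9, C4, C2 and N5, with the isopropyl group on C9. The product is an open chain: N5 is bonded to C9 and C2, C9 still carries the isopropyl group, and C4 is a methylene end.

B: As drawn, from left to right, this step is a four-electron ring opening of a 1-azetine.

A: Three questions are open. How high is the saddle point? What is the energy of the product against the reactant? How far do these two numbers differ from level to level?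

B: Where do the structures come from?

A: The saddle point and the minima on both sides were optimised at B3LYP-D3(BJ)/def2-SVP, and every other level is a single point on those geometries. The level is B3LYP-D3(BJ)/def2-SVP in the gas phase and the energies are given in electronic energy, unless something else is named; a barrier is counted from the reactant at its lowest located minimum.

B: Then how high is the saddle point?

A: The calculation finds a barrier in electronic energy above the reactant at its lowest located minimum at B3LYP-D3(BJ)/def2-SVP in the gas phase that comes to 37.3 kcal/mol.

B: And the two sides of the step?

A: Between them lies a -5.7 kcal/mol reaction energy in electronic energy between the separate, relaxed molecules of the two sides at B3LYP-D3(BJ)/def2-SVP in the gas phase.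

B: Take the other basis set for that functional.

A: That single point gives a barrier in electronic energy above the reactant at its lowest located minimum at B3LYP-D3(BJ)/6-31G(d)//B3LYP-D3(BJ)/def2-SVP in the gas phase that comes to 37.4 kcal/mol. Beside it stands a -4.8 kcal/mol reaction energy in electronic energy between the separate, relaxed molecules of the two sides at B3LYP-D3(BJ)/6-31G(d)//B3LYP-D3(BJ)/def2-SVP in the gas phase. In electronic energy in the gas phase, the change from B3LYP-D3(BJ)/def2-SVP to B3LYP-D3(BJ)/6-31G(d)//B3LYP-D3(BJ)/def2-SVP moves the barrier, counted from the reactant at its lowest located minimum, by 0.1 kcal/mol, which counts as about the same.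

B: Now another functional, with the same basis set as the optimisation. What comes out?

A: This single point yields a barrier in electronic energy above the reactant at its lowest located minimum at ωB97X-D/def2-SVP//B3LYP-D3(BJ)/def2-SVP in the gas phase that comes to 42.8 kcal/mol. With it comes a -0.4 kcal/mol reaction energy in electronic energy between the separate, relaxed molecules of the two sides at ωB97X-D/def2-SVP//B3LYP-D3(BJ)/def2-SVP in the gas phase. In electronic energy in the gas phase, the change from B3LYP-D3(BJ)/def2-SVP to ωB97X-D/def2-SVP//B3LYP-D3(BJ)/def2-SVP raises the barrier, counted from the reactant at its lowest located minimum, by 5.5 kcal/mol.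

B: Keep that functional and take its triple-zeta basis set. Where does the saddle point stand?

A: Here the calculation has a barrier in electronic energy above the reactant at its lowest located minimum at ωB97X-D/def2-TZVP//B3LYP-D3(BJ)/def2-SVP in the gas phase that comes to 41.4 kcal/mol. The two sides are separated by a -2.0 kcal/mol reaction energy in electronic energy between the separate, relaxed molecules of the two sides at ωB97X-D/def2-TZVP//B3LYP-D3(BJ)/def2-SVP in the gas phase. In electronic energy in the gas phase, the change from B3LYP-D3(BJ)/def2-SVP to ωB97X-D/def2-TZVP//B3LYP-D3(BJ)/def2-SVP raises the barrier, counted from the reactant at its lowest located minimum, by 4.1 kcal/mol.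

B: Two levels remain. What about M06-2X/6-311+G(d,p)?

A: Its single point delivers a barrier in electronic energy above the reactant at its lowest located minimum at M06-2X/6-311+G(d,p)//B3LYP-D3(BJ)/def2-SVP in the gas phase that comes to 40.3 kcal/mol. For the two sides there is a -2.2 kcal/mol reaction energy in electronic energy between the separate, relaxed molecules of the two sides at M06-2X/6-311+G(d,p)//B3LYP-D3(BJ)/def2-SVP in the gas phase. In electronic energy in the gas phase, the change from B3LYP-D3(BJ)/def2-SVP to M06-2X/6-311+G(d,p)//B3LYP-D3(BJ)/def2-SVP raises the barrier, counted from the reactant at its lowest located minimum, by 3.0 kcal/mol.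

B: And PBE0-D3(BJ)/def2-TZVP?

A: On the same structures we get a barrier in electronic energy above the reactant at its lowest located minimum at PBE0-D3(BJ)/def2-TZVP//B3LYP-D3(BJ)/def2-SVP in the gas phase that comes to 39.3 kcal/mol. The step then carries a -1.7 kcal/mol reaction energy in electronic energy between the separate, relaxed molecules of the two sides at PBE0-D3(BJ)/def2-TZVP//B3LYP-D3(BJ)/def2-SVP in the gas phase. In electronic energy in the gas phase, the change from B3LYP-D3(BJ)/def2-SVP to PBE0-D3(BJ)/def2-TZVP//B3LYP-D3(BJ)/def2-SVP raises the barrier, counted from the reactant at its lowest located minimum, by 2.0 kcal/mol.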